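Start with the groups on the reacting atoms, and read them off this drawing: `Br[C:5]#[CH:3].Br[B:1](Br)[Br:9]>>Br/[C:5](=[CH:3]/[Br:9])[B:1](Br)Br`. As drawn, from left to right, this step is a haloboration of an alkyne, boron and the halogen adding to one side over four centres. What do you have on the left? One molecule is a bromoalkyne: C5 carries a bromine, C3 carries a hydrogen, and the two carbons share a triple bond. The other is boron tribromide: B1 carries three bromines, and one of them is labelled Br9. What do you have on the right? You have one molecule, an alkene with a double bond between C5 and C3. C5 carries a bromine and B1, and B1 in turn bears two bromines. C3 carries a hydrogen and Br9. Which bonds are new? C5-B1 forms, and C3-Br9 forms. Which bond is gone? B1-Br9 breaks, so Br9 passes from boron to C3. The comparison is of electronic energies in the gas phase; each reaction energy is taken between the separate, relaxed molecules of the two sides; only the level of the energy changes: the geometries are those of B3LYP-D3(BJ)/def2-SVP. At B3LYP-D3(BJ)/def2-SVP this step's reaction energy is -30.5 kcal/mol; at ωB97M-V/def2-TZVP it is -26.6 kcal/mol; that is a shift of +3.9 kcal/mol. In this class, with 62 steps counted, the shift has its median at +3.8 kcal/mol; +2.6 kcal/mol to +4.3 kcal/mol holds eight of ten; among those counted, this step lies inside that span. For a further step in this class, the estimate of the reaction energy at ωB97M-V/def2-TZVP is the value at B3LYP-D3(BJ)/def2-SVP plus 3.8 kcal/mol, with a margin of 1.2 kcal/mol (how far the span above reaches from its median); what the margin covers is the shift's spread among the counted steps, not the error of either level. This step by the rule: -30.5 kcal/mol plus 3.8 kcal/mol comes to -26.7 kcal/mol, against -26.6 kcal/mol at ωB97M-V/def2-TZVP, 0.1 kcal/mol away, inside the margin.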